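`C[C:6]#[N+:9][N-:1][C:2](c1cccc(Cl)c1)=[CH2:5]`

A: The bond to make is C6-C5, in `C[C:6]#[N+:9][N-:1][C:2](c1cccc(Cl)c1)=[CH2:5]>>C[C:6]1=[N:9][N:1]=[C:2](c2cccc(Cl)c2)[CH2:5]1`. No bond is drawn as breaking. N1-C2 rises to a double bond, C2-C5 drops to a single bond, and C6-N9 is drawn triple on the left and double on the right. The formal charges on N9 and N1 are gone on the right. The methyl group stays on C6 and the chlorophenyl group stays on C2.

B: And the ring?

A: The drawn product holds a five-membered ring. As drawn, from left to right, this step is a 1,5-electrocyclisation of an N-vinyl nitrile imine.

B: What is open, then? How high is the saddle point above the reactant, and does that figure move when the kind of energy changes?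

A: We need a convention for that. Barriers are counted from the reactant at its lowest located minimum; unless something else is named they are given in electronic energy, in the gas phase, at ωB97M-V/def2-TZVP//B3LYP-D3(BJ)/def2-SVP. For this step the calculation finds a barrier in electronic energy above the reactant at its lowest located minimum at ωB97M-V/def2-TZVP//B3LYP-D3(BJ)/def2-SVP in the gas phase that comes to 14.3 kcal/mol.

B: That is the bare electronic number. What is the next term to bring in?

A: That term is the vibrational energy that a molecule retains even in its lowest vibrational state. Counting it, the step has a barrier in electronic energy with zero-point energy above the reactant at its lowest located minimum at ωB97M-V/def2-TZVP//B3LYP-D3(BJ)/def2-SVP in the gas phase that comes to 13.6 kcal/mol. Going from electronic energy to electronic energy with zero-point energy at B3LYP-D3(BJ)/def2-SVP in the gas phase moves the barrier, counted from the reactant at its lowest located minimum, by 0.7 kcal/mol, which counts as about the same.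

B: And with enthalpy?

A: The saddle point then carries a barrier in enthalpy above the reactant at its lowest located minimum at ωB97M-V/def2-TZVP//B3LYP-D3(BJ)/def2-SVP in the gas phase that comes to 12.9 kcal/mol. Going from electronic energy to enthalpy at B3LYP-D3(BJ)/def2-SVP in the gas phase lowers the barrier, counted from the reactant at its lowest located minimum, by 1.4 kcal/mol.

B: Now free energy, with plain harmonic modes. Where does the barrier stand?

A: The step shows a barrier in free energy (harmonic, 1 atm) above the reactant at its lowest located minimum at ωB97M-V/def2-TZVP//B3LYP-D3(BJ)/def2-SVP in the gas phase that comes to 14.7 kcal/mol.

B: What does the treatment of the low modes do to that figure?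

A: With the Grimme treatment, the step has a barrier in free energy (low modes after Grimme, 1 atm) above the reactant at its lowest located minimum at ωB97M-V/def2-TZVP//B3LYP-D3(BJ)/def2-SVP in the gas phase that comes to 14.4 kcal/mol. Going from electronic energy to free energy (low modes after Grimme, 1 atm) at B3LYP-D3(BJ)/def2-SVP in the gas phase moves the barrier, counted from the reactant at its lowest located minimum, by 0.1 kcal/mol, which counts as about the same.

B: One choice remains, the standard state. What happens at the other one?

A: Harmonic modes there give a barrier in free energy (harmonic, 1 M) above the reactant at its lowest located minimum at ωB97M-V/def2-TZVP//B3LYP-D3(BJ)/def2-SVP in the gas phase that comes to 14.7 kcal/mol. The Grimme treatment there gives a barrier in free energy (low modes after Grimme, 1 M) above the reactant at its lowest located minimum at ωB97M-V/def2-TZVP//B3LYP-D3(BJ)/def2-SVP in the gas phase that comes to 14.4 kcal/mol.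

B: Where does the step lead, once the ring has closed?

A: The step ends with a -51.4 kcal/mol reaction energy in electronic energy between the minima at the two ends of the path at ωB97M-V/def2-TZVP//B3LYP-D3(BJ)/def2-SVP in the gas phase. The path also shows a -41.1 kcal/mol reaction energy in electronic energy between the minima at the two ends of the path at B3LYP-D3(BJ)/def2-SVP in the gas phase.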